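Which groups sit on the reacting atoms of `C[C:9]1([C:1]#[N:7])CCC1>>C[C:9]1([N+:7]#[C-:1])CCC1`? C9 is a quaternary carbon: it bears a methyl group, two ring methylene groups and a cyano group, whose carbon is C1 and whose nitrogen is N7. The class of this step gathers steps that start from one molecule, drawn from two public data sets and recomputed at one level, in each of which, as here, a carbon-nitrogen bond forms and a carbon-carbon bond breaks. The class takes in which changing bonds share an atom and leaves out all else in a structure; in size the members go up to 10 non-hydrogen atoms.

What kind of molecule is the reactant? It is a nitrile built on a cyclobutane, a ring of four carbon atoms, three of them methylene groups. The methyl group and the cyano group share the one ring atom that carries no hydrogen.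

What does each atom of the cyano group hold as drawn? C1 has two neighbours, C9 by a single bond and N7 by a triple bond. N7 is the terminal atom, bonded to C1 alone. Neither atom carries a formal charge.

Which bonds change? There are two: C9-N7 forms and C9-C1 breaks. C9 stands in both bonds, so the group on C9 is joined through its nitrogen in the product and through its carbon in the reactant.

What is new in the product? `[C-:1]#[N+:7][C:9]1(C)CCC1` is an isocyanide. N7 now has two neighbours, C9 and C1, and carries a formal positive charge. C1 is now the terminal atom, bonded to N7 alone, with a formal negative charge.

The two barriers are taken from the minimum at the reactant end of the path; one level serves throughout, B3LYP-D3(BJ)/def2-SVP, for geometries and harmonic frequencies too; free energies are for an ideal gas at 1 atm, 298.15 K; in this class one molecule passes through the saddle point. A Gibbs free energy of activation adds to the electronic barrier the changes in zero-point energy, thermal enthalpy and, times minus the temperature, entropy. This step's barrier goes from 62.0 kcal/mol in electronic energy to 60.2 kcal/mol in free energy: by -1.8 kcal/mol. Four in five of 250 counted steps of the class show a correction from -3.3 kcal/mol to -1.3 kcal/mol, median -2.0 kcal/mol; this step's correction lies inside that range. With only the electronic barrier of a further step in hand: take off 2.0 kcal/mol, keep 1.3 kcal/mol as margin; at least four of five counted steps lay inside. What the median correction gives here, 60.0 kcal/mol, misses the computed 60.2 kcal/mol by 0.2 kcal/mol: inside the margin.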